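I write the drawing down before I think: `COC(=O)[C:2]1=[CH:3]C[CH:5]=[CH:4]1.FC(F)[CH:7]=[O:6]>>COC(=O)[C:2]1=[CH:4][C@@H:5]2C[C@H:3]1[O:6][C@@H:7]2C(F)F`.

The forecaster reasoned that polarity would decide how the two new bonds develop. I pause to name what stands on the page. As drawn, from left to right, this step is a hetero-Diels-Alder reaction of a diene with a heterodienophile. Partner A is `COC(=O)[C:2]1=[CH:3]C[CH:5]=[CH:4]1`, which bears C2, C3, C4 and C5, and partner B is `[O:6]=[CH:7]C(F)F`, which bears O6 and C7. The ring of partner A has five atoms, and a methylene group links C3 and C5. C2 carries the ester group. C5-C7 forms and C3-O6 forms. C2-C3 drops to a single bond, C5-C4 drops to a single bond, and C4-C2 rises to a double bond. C7-O6 drops to a single bond.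

Back to the forecaster. It reasoned that the ester group on C2 would make C5 the electron-rich end of the diene. It reasoned that C3 would be the poorer end. The forecaster argued that the two fluorine atoms would make C7 strongly electrophilic. It expected O6 to be the nucleophilic end. C5 attacking C7 should be the leading interaction. O6 should reach C3 only loosely. The forecaster pictured C5-C7 as well advanced. It expected C3-O6 to be considerably longer and still in its early stages.

Then the height of the barrier. The forecaster reasoned that the ester should dampen the diene slightly. It expected the strong polarization to compensate. It assumed that a diene locked in its ring would pay no conformational penalty. The forecaster judged the transition state to be central because the carbon-carbon bond would already be substantially formed and the carbon-oxygen bond would lag. It assumed an exothermic reaction.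

I leave the reasoning there and open the calculation. I start with the path itself. The path runs in one stage.

I take the carbon-carbon contact now. The optimised saddle point has C5-C7 measuring 1.99 Å at the transition state. The forecast of 2.05 Å for C5-C7 was 0.06 Å too long, which counts as a hit.

The carbon-oxygen contact comes next. The same structure has C3-O6 measuring 2.07 Å. The forecast of 2.40 Å for C3-O6 was 0.33 Å too long.

I check where these contacts end up. The path closes with C5-C7 measuring 1.57 Å at the product end of the path and C3-O6 measuring 1.46 Å.

I need a second yardstick. Bond orders are Wiberg bond orders in the IAO basis and charges are IAO charges, at B3LYP-D3(BJ)/def2-SVP. The saddle point carries a bond order of 0.48 for C5-C7 at the transition state and a bond order of 0.33 for C3-O6. The drawn bonds of the two molecules have moved as well, with a bond order of 1.39 for C4-C2 and a bond order of 1.42 for C7-O6. C5-C7 stands at 50% of its change in bond order, and C3-O6 stands at 36% of its change in bond order. On average the two forming bonds stand at 43% of their change in bond order. The blind forecast that the transition state would be central holds: this is a central transition state.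

What has happened to the charge? Partner A has given up 0.27 e of charge at the transition state, and partner B has taken up 0.27 e of charge at the transition state.

Energies are the remaining matter, and I fix the convention now. Energies are given in electronic energy at B3LYP-D3(BJ)/def2-TZVP//B3LYP-D3(BJ)/def2-SVP in the gas phase and a barrier is counted from the separated molecules, unless something else is named. I begin with the frontier orbitals. The gap from the HOMO of partner B to the LUMO of partner A at B3LYP-D3(BJ)/def2-SVP, 6.5 eV, is larger than the gap from the HOMO of partner A to the LUMO of partner B at B3LYP-D3(BJ)/def2-SVP, 4.5 eV.

Reaching the saddle-point geometry has a price, and I look at each partner. The electronic distortion energy of partner A at B3LYP-D3(BJ)/def2-SVP in the gas phase, 20.3 kcal/mol, is larger than that of partner B, 14.1 kcal/mol. I set that price against the attraction. The 20.3 kcal/mol of electronic energy to distort partner A, the 14.1 kcal/mol of electronic energy to distort partner B and the electronic interaction energy of -25.5 kcal/mol between them add up to the barrier of 8.9 kcal/mol in electronic energy above the separated molecules at B3LYP-D3(BJ)/def2-SVP in the gas phase.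

I look at the whole step. Its balance comes to a reaction energy of -10.3 kcal/mol between the separate, relaxed molecules of the two sides, in electronic energy at B3LYP-D3(BJ)/def2-TZVP//B3LYP-D3(BJ)/def2-SVP in the gas phase.

The barrier is my last question. One set of structures, the saddle point and the minima on both sides as optimised at B3LYP-D3(BJ)/def2-SVP, gives a barrier in electronic energy above the separated molecules in the gas phase of 8.9 kcal/mol at B3LYP-D3(BJ)/def2-SVP, 9.1 kcal/mol at PBE0-D3(BJ)/def2-TZVP, 13.4 kcal/mol at ωB97X-D/6-311+G(d,p), 15.2 kcal/mol at ωB97X-D/def2-TZVP and 13.2 kcal/mol at B3LYP-D3(BJ)/def2-TZVP. The blind forecast of 17.0 kcal/mol for the barrier in electronic energy above the separated molecules at B3LYP-D3(BJ)/def2-TZVP//B3LYP-D3(BJ)/def2-SVP in the gas phase was 3.8 kcal/mol too high. B3LYP-D3(BJ)/def2-TZVP puts this step's reaction energy too high: on the same geometries ωB97M-V/def2-TZVP gives -18.7 kcal/mol.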